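`C[N+:3]([B-:6](F)(F)[CH2:9][C:1](c1cccc(C#N)c1)=[CH2:7])=[CH2:5]>>C[N:3]([B:6](F)F)[CH2:5][CH2:7][C:1](c1cccc(C#N)c1)=[CH2:9]`

`CCC[C:1](=[CH2:7])[CH2:9][B-:6](F)(F)[N+:3](C)=[CH2:5]>>CCC[C:1]([CH2:7][CH2:5][N:3](C)[B:6](F)F)=[CH2:9]`

The two reactions drawn here belong to one class: read from left to right, each is a transfer of the allyl group from boron to the imine carbon within the adduct of an allylborane with an imine, over a ring of six, giving an aminoborane.

The 3-cyanophenyl member and the propyl member share the same working core. Each molecule is a single adduct in which boron B6, carrying two fluorines, is bonded to the imine nitrogen N3. That nitrogen carries a methyl group and is double-bonded to the methylene carbon C5. As drawn, the adduct has a formal minus charge on B6 and a formal plus charge on N3. Boron also holds the allyl piece through the methylene carbon C9, which is joined to C1, and C1 is double-bonded to the end methylene C7.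

In each reaction the new carbon-carbon bond C7-C5 forms and C9-B6 breaks. C1-C9 rises to a double bond, while C7-C1 and N3-C5 each drop to a single bond. At the transition state the reacting atoms form a ring of six, in a chair shape.

The one group that differs sits on C1, the middle carbon of the allyl piece. The 3-cyanophenyl member has a benzene ring there, with its cyano group meta to the bond to C1; the propyl member has a straight chain of three carbons. C1 keeps the same three neighbours throughout, and it stands directly next to C7, which gains the new bond, and C9, which loses boron.

Each product is a neutral aminoborane. N3 holds its methyl group, B6 with its two fluorines, and C5. From N3 the chain runs through C5 and C7 to C1, which still carries the varied group and now ends in a double bond to C9.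

No structure is optimised anew for either level: the geometries are those of B3LYP-D3(BJ)/def2-SVP; the zero of both barriers is the reactant at its lowest located minimum; a gap is called only where it is larger than 1.0 kcal/mol; the numbers compared are electronic energies in the gas phase.

At B3LYP-D3(BJ)/def2-SVP the barrier is 4.7 kcal/mol for the 3-cyanophenyl member and 3.7 kcal/mol for the propyl member; the gap, 1.0 kcal/mol, is too close to call.

The barriers at ωB97M-V/def2-TZVP are 8.9 kcal/mol for the 3-cyanophenyl member and 6.5 kcal/mol for the propyl member; the propyl member's is the lower by 2.4 kcal/mol.

Set against B3LYP-D3(BJ)/def2-SVP, ωB97M-V/def2-TZVP moves the 3-cyanophenyl member's barrier by +4.2 kcal/mol and the propyl member's by +2.8 kcal/mol; the gap, the propyl member's barrier less the 3-cyanophenyl member's, goes from -1.0 kcal/mol to -2.4 kcal/mol: a move of 1.4 kcal/mol.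

Over 182 counted pairs, made of 134 reactions of this class, barriers move by 4.0 kcal/mol in the median, gaps by 0.5 kcal/mol, each taken without its sign; in eight of ten pairs the gap moves by 0.9 kcal/mol at most; taken over the 117 pairs whose gap is called at B3LYP-D3(BJ)/def2-SVP: the same order at ωB97M-V/def2-TZVP in 112, the other order in none, too close to call in 5; the class's count takes in this pair too.

Where a further pair of the class comes in, the gap at B3LYP-D3(BJ)/def2-SVP carries over to ωB97M-V/def2-TZVP as it is, within 0.9 kcal/mol in eight cases of ten; a single barrier is another matter: its median move, 4.0 kcal/mol, is at least twice the gap's, 0.5 kcal/mol; the 0.9 kcal/mol comes from the spread of the gaps' moves and says nothing of the error of either level.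

For this pair the gap's move is 1.4 kcal/mol: beyond the 0.9 kcal/mol that covers eight cases of ten; too close to call at B3LYP-D3(BJ)/def2-SVP, the pair's order is called at ωB97M-V/def2-TZVP: the propyl member has the lower barrier.

How often such an estimate holds was counted on some computed cases of the class; for further cases it may hold less often.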